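How close can anyone come to the barrier and the transition state of this step from the structures alone?

Let us begin with what the forecaster could see and what it could not. It had the structures, the bonds that change, the level, the medium and the question; it had no number from the calculation. The reaction as drawn is `COC(=O)CC[S:6]C.N#C[CH2:4][Br:9]>>COC(=O)CC[S@+:6](C)[CH2:4]C#N.[Br-:9]`. As drawn, from left to right, this step is a bimolecular alkylation of a sulfide by an alkyl halide to a sulfonium salt. Partner A is `COC(=O)CC[S:6]C`, which bears S6, and partner B is `N#C[CH2:4][Br:9]`, which bears C4 and Br9.

Read the drawing slowly. S6 carries a methyl group and a chain that ends in the ester group. C4 is a methylene carbon that stands between the cyano group and Br9. S6-C4 forms and C4-Br9 breaks, so S6 ends up bonded to three carbons and bears a positive charge, while Br9 leaves as an anion. Both partners are drawn neutral.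

The forecaster reasoned that a neutral sulfur with two carbon groups would be a moderately good donor. It expected the ester group to weaken that sulfur only mildly since two carbons stand between them. The forecaster judged the cyano group on C4 to be the decisive feature. It thought that this group and bromide as a good leaving group should both lower the barrier below that of a simple primary alkyl bromide. The forecaster argued that the medium should stabilise the transition state and the products strongly since charge separates from two neutral partners. The forecaster concluded that the transition state should be central. It expected S6-C4 to stand stretched beyond its length in the product and C4-Br9 to stand stretched beyond its length in partner B. The forecaster guessed a barrier height from all of this.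

Now to the calculation. Start at the saddle point of the path, which has a single imaginary frequency of 409i cm-1. Of the stretching of the two forming and breaking bonds in the imaginary mode, S6-C4 makes up 53%. The forming bond comes next: the optimised structures have an S6-C4 distance of 1.83 Å at the product end of the path and an S6-C4 distance of 2.46 Å at the transition state. The forecast of 2.35 Å for S6-C4 was 0.11 Å too short, which counts as a hit. For the breaking bond, the path has a C4-Br9 distance of 1.98 Å at the reactant end of the path and a C4-Br9 distance of 2.52 Å at the transition state. The forecast of 2.42 Å for C4-Br9 was 0.10 Å too short, which counts as a hit.

How far have the bonds come? By bond order is meant the Wiberg bond order in the IAO basis, by charge the IAO charge, at B3LYP-D3(BJ)/ma-def2-SVP (with p functions on hydrogen). The calculation has S6-C4 with a bond order of 0.39 at the transition state and C4-Br9 with a bond order of 0.43. S6-C4 stands at 41% of its change in bond order, and C4-Br9 stands at 56% of its change in bond order. On average the two forming and breaking bonds stand at 48% of their change in bond order. The blind forecast that the transition state would be central holds: the transition state is central. Along the path the bonds change in one stage.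

Now the energies. Barriers are counted from the complex of the two partners; unless something else is named they are given in electronic energy, in a conductor-like polarizable continuum model of acetonitrile, at ωB97M-V/def2-TZVP//B3LYP-D3(BJ)/ma-def2-SVP (with p functions on hydrogen); the geometries were optimised in that medium too. The orbitals of the two partners are a good place to begin, with the HOMO of partner A at -6.3 eV at B3LYP-D3(BJ)/ma-def2-SVP (with p functions on hydrogen) and the LUMO of partner B at -1.8 eV at B3LYP-D3(BJ)/ma-def2-SVP (with p functions on hydrogen). The gap from the HOMO of partner B to the LUMO of partner A at B3LYP-D3(BJ)/ma-def2-SVP (with p functions on hydrogen), 7.9 eV, is larger than the gap from the HOMO of partner A to the LUMO of partner B at B3LYP-D3(BJ)/ma-def2-SVP (with p functions on hydrogen), 4.5 eV.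

Which way does charge travel between the partners? The sulfur atom has a charge of 0.04 e on S6 at the reactant end of the path and a charge of 0.33 e on S6 at the transition state. The bromine atom has a charge of -0.05 e on Br9 at the reactant end of the path and a charge of -0.56 e on Br9 at the transition state. Counted over whole molecules, partner A has given up 0.43 e of charge at the transition state, and partner B has taken up 0.43 e of charge at the transition state.

That leaves the energy of the step. Between its two ends the calculation finds a reaction energy of -7.6 kcal/mol in electronic energy between the minima at the two ends of the path at ωB97M-V/def2-TZVP//B3LYP-D3(BJ)/ma-def2-SVP (with p functions on hydrogen) in a conductor-like polarizable continuum model of acetonitrile. The height of the step comes out as a 21.5 kcal/mol barrier in electronic energy above the complex of the two partners at ωB97M-V/def2-TZVP//B3LYP-D3(BJ)/ma-def2-SVP (with p functions on hydrogen) in a conductor-like polarizable continuum model of acetonitrile. The blind forecast of 17.0 kcal/mol for the barrier in electronic energy above the complex of the two partners at ωB97M-V/def2-TZVP//B3LYP-D3(BJ)/ma-def2-SVP (with p functions on hydrogen) in a conductor-like polarizable continuum model of acetonitrile was 4.5 kcal/mol too low.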